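`C1CC1[N+:8](=[CH2:3])[O-:9].C[C:2]#[C:6]c1cccc(Cl)c1`

Today we look at one position only: C6, one end of the triple bond. Seven groups are tried there: 3-chlorophenyl, isopropyl, 3,5-difluorophenyl, propyl, 4-fluorophenyl, 2-fluorophenyl and pentafluorophenyl. Everything else stays fixed. The other alkyne carbon, C2, carries a methyl group in every member, and the partner is always `[CH2:3]=[N+:8]([O-:9])C1CC1`, with its three-membered ring on N8.

What does one member look like on the board? Take the 3-chlorophenyl member: `C1CC1[N+:8](=[CH2:3])[O-:9].C[C:2]#[C:6]c1cccc(Cl)c1>>C[C:2]1=[C:6](c2cccc(Cl)c2)[CH2:3][N:8](C2CC2)[O:9]1`. Read the labels with me. Two bonds form: C3-C6 and O9-C2. The methylene end C3 of the partner joins the carbon that bears the varied group, and the oxygen O9 joins the carbon that bears the methyl group. C3-N8 drops to a single bond. At the transition state the reacting atoms form a ring of five atoms, and you meet that same shape in all seven members. The product, `C[C:2]1=[C:6](c2cccc(Cl)c2)[CH2:3][N:8](C2CC2)[O:9]1`, holds a five-membered ring of C2, C6, C3, N8 and O9, with a double bond between C2 and C6.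

So what differs, and where does it sit? The varied group is bonded directly to C6, one of the two carbons that take up a new bond. You can sort the seven as drawn. Two members put an open carbon chain on C6: isopropyl, `C[C:2]#[C:6]C(C)C`, branched at the carbon bonded to C6, and propyl, `C[C:2]#[C:6]CCC`, unbranched. The other five put a benzene ring on C6, and there you read off the place of the halogen. The 2-fluorophenyl member has its fluorine on a ring carbon next to the one bonded to C6, and the 4-fluorophenyl member has its fluorine on the ring carbon across from it. The 3-chlorophenyl member has its chlorine between those two places, and the 3,5-difluorophenyl member has a fluorine on each of the two carbons of that kind. In the pentafluorophenyl member, `CC#Cc1c(F)c(F)c(F)c(F)c1F`, all five free ring carbons bear fluorine.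

How high is each barrier, and do these groupings show in the numbers? To talk about height you need a convention: unless something else is named, barriers are counted from the complex of the two partners and given in electronic energy, in the gas phase, at ωB97M-V/def2-TZVP//B3LYP-D3(BJ)/def2-SVP. Take the members in pairs. In the calculation, the barrier in electronic energy above the complex of the two partners at ωB97M-V/def2-TZVP//B3LYP-D3(BJ)/def2-SVP in the gas phase for the 3-chlorophenyl member, 20.6 kcal/mol, and that for the isopropyl member, 20.0 kcal/mol, are about the same. For the next pair, the barrier in electronic energy above the complex of the two partners at ωB97M-V/def2-TZVP//B3LYP-D3(BJ)/def2-SVP in the gas phase for the 3,5-difluorophenyl member, 20.1 kcal/mol, and that for the propyl member, 20.4 kcal/mol, are about the same. The third pair has one fluorine on the ring in both: the barrier in electronic energy above the complex of the two partners at ωB97M-V/def2-TZVP//B3LYP-D3(BJ)/def2-SVP in the gas phase for the 4-fluorophenyl member, 21.5 kcal/mol, and that for the 2-fluorophenyl member, 20.7 kcal/mol, are about the same. That leaves one group, and the lowest barrier in electronic energy above the complex of the two partners at ωB97M-V/def2-TZVP//B3LYP-D3(BJ)/def2-SVP in the gas phase in the series is 18.4 kcal/mol, for the pentafluorophenyl member. Across all seven, the calculation has a range of 3.1 kcal/mol between the lowest and the highest value of the barrier in electronic energy above the complex of the two partners at ωB97M-V/def2-TZVP//B3LYP-D3(BJ)/def2-SVP in the gas phase in the series.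

Which other quantity changes from member to member along with the barrier? Go to the saddle point itself. For what comes now, the bond orders are of Wiberg's kind, in the IAO basis and the charges are IAO charges, at B3LYP-D3(BJ)/def2-SVP. Where on the path does it stand? The transition state is early in all seven members.

Take the two new bonds member by member. The optimised structures have lengths of 2.19 Å for C3-C6 and 2.08 Å for O9-C2 at the transition state of the 3-chlorophenyl member and lengths of 2.13 Å for C3-C6 and 2.19 Å for O9-C2 at the transition state of the isopropyl member. Next come lengths of 2.19 Å for C3-C6 and 2.05 Å for O9-C2 at the transition state of the 3,5-difluorophenyl member and lengths of 2.13 Å for C3-C6 and 2.19 Å for O9-C2 at the transition state of the propyl member. Then you have lengths of 2.17 Å for C3-C6 and 2.10 Å for O9-C2 at the transition state of the 4-fluorophenyl member, lengths of 2.18 Å for C3-C6 and 2.08 Å for O9-C2 at the transition state of the 2-fluorophenyl member and lengths of 2.22 Å for C3-C6 and 2.07 Å for O9-C2 at the transition state of the pentafluorophenyl member.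

How evenly do the two bonds come in? At the transition state of the 3-chlorophenyl member, C3-C6 and O9-C2 are about equally far along, and C3-C6 and O9-C2 are about equally far along at the transition state of the 3,5-difluorophenyl member. At the transition state of the 2-fluorophenyl member, C3-C6 and O9-C2 are about equally far along, and at the transition state of the pentafluorophenyl member, C3-C6 and O9-C2 are about equally far along.

Does the C3-C6 distance at the transition state go along with the barrier here?

Among the seven members, in four of the six pairs that differ in both, the lower barrier in electronic energy above the complex of the two partners at ωB97M-V/def2-TZVP//B3LYP-D3(BJ)/def2-SVP in the gas phase goes with the longer C3-C6 distance at the transition state, in the other two with the shorter: the two do not go one way together; in three further pairs the barrier differs though that distance does not.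

Now the charge on C2, the carbon that bears the methyl group. You find a charge of 0.04 e on C2 at the transition state of the 3-chlorophenyl member and a charge of 0.00 e on C2 at the transition state of the isopropyl member. Next stand a charge of 0.05 e on C2 at the transition state of the 3,5-difluorophenyl member and a charge of 0.00 e on C2 at the transition state of the propyl member. Then you have a charge of 0.04 e on C2 at the transition state of the 4-fluorophenyl member, a charge of 0.04 e on C2 at the transition state of the 2-fluorophenyl member and a charge of 0.07 e on C2 at the transition state of the pentafluorophenyl member.

Does the charge on C2 at the transition state go along with the barrier here?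

Among the seven members, in five of the seven pairs that differ in both, the lower barrier in electronic energy above the complex of the two partners at ωB97M-V/def2-TZVP//B3LYP-D3(BJ)/def2-SVP in the gas phase goes with the more positive charge on C2 at the transition state, in the other two with the less positive: the two do not go one way together; in two further pairs the barrier differs though that charge does not.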